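How high is the barrier for this azide adding to the vinyl group, and how far does that number differ from one setting of the calculation to another?

Begin with the ring of reacting atoms at the saddle point of `N#CC[N:7]=[N+:5]=[N-:6].C1CC([CH:3]=[CH2:8])C1>>N#CC[N:7]1[N:5]=[N:6][C@H:3](C2CCC2)[CH2:8]1`: it has five atoms, N7, N5, N6, C3 and C8.

Now take the three nitrogens of the azide in the order in which they are drawn. N7 carries the cyanomethyl group and is double-bonded to N5. N5 bears the formal plus charge and is double-bonded to N6. N6 is the terminal nitrogen and bears the formal minus charge.

The alkene holds one carbon-carbon double bond, C3-C8. C3 carries one hydrogen and the cyclobutyl group, and C8 is the methylene end, with two hydrogens.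

Next, read the product. N7 still carries its cyanomethyl group, and it is now joined to N5 and to C8. N6 is joined to C3. Walk around the atoms, from N7 to N5, N6, C3, C8 and back to N7, and the drawing closes a ring in which every atom is formally neutral. So each end of the nitrogen chain has met one end of the double bond: the substituted nitrogen N7 has met the methylene end, and the terminal nitrogen N6 has met the carbon that bears the cyclobutyl group.

Two bonds form, N7-C8 and N6-C3, in the same step. N7-N5 drops to a single bond, and C8-C3 drops to a single bond. N5-N6 is drawn as a double bond on both sides of the arrow.

C3 ends up with four different groups, namely hydrogen, cyclobutyl, N6 and C8, so the product is a stereocentre-bearing structure, drawn as one configuration. The cyano group keeps its triple bond, and the four-membered carbocycle on C3 stays as drawn.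

Each number in a solvent rests on single points at the gas-phase geometries, in electronic energy at B3LYP-D3(BJ)/def2-SVP, and is set against the gas phase; the barrier is counted from the complex of the two partners; up to 0.5 kcal/mol counts as about the same. The calculation gives this step a barrier of 17.5 kcal/mol in the gas phase. With the conductor-like model, acetonitrile raises the barrier by 0.5 kcal/mol; toluene raises it by 0.3 kcal/mol: both count as about the same as in the gas phase. With SMD, acetonitrile raises the barrier by 0.1 kcal/mol; toluene lowers it by 0.2 kcal/mol: both count as about the same as in the gas phase. The conductor-like model and SMD lie within 0.5 kcal/mol of each other in the barrier, for each solvent. By charge is meant the IAO charge. The labelled atoms are the three nitrogens N5, N6 and N7 of the azide and the two carbons C3 and C8 of the alkene, and at them N7-C8 and N6-C3 form and N7-N5 and C8-C3 drop to single bonds. At the transition state the labelled atoms bear 0.28 e less charge, signs aside, than at the reactant end of the path. Of every 100 steps computed alike whose labelled atoms bear over 0.10 e less charge, signs aside, at the transition state, acetonitrile in the conductor-like model lowers the barrier in 31, leaves it about the same in 36 and raises it in 33: this step is one of the 36 with about the same barrier; in SMD acetonitrile leaves this step's barrier about the same.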